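Before anything happens, look at what sits on the reacting atoms. Here is the reaction as drawn, read from left to right: `CC(=O)[N-:7]/[N+:6](C)=[N:9]/C.C/[CH:5]=[CH:8]/CC#N>>CC(=O)[N:7]1[N:6](C)[N:9](C)[C@@H:5](C)[C@@H:8]1CC#N`. Start with the nitrogen chain. N7 carries the acetyl group and a formal negative charge. N6, in the middle, carries a methyl group and a formal positive charge. N9, at the other end, carries a methyl group of its own. You can see a double bond between N6 and N9 and a single bond between N7 and N6.

Now take the partner. Its double bond joins C5 and C8. C5 carries a methyl group, and C8 carries a methylene group that ends in the cyano group. These two substituents are drawn trans across the double bond.

What has to change? Compare the two sides and you can answer that yourself. Each end of the nitrogen chain finds a carbon: N9 is bonded to C5 in the product, and N7 is bonded to C8. So there are two new bonds, N9-C5 and N7-C8, and no bond breaks outright. N9-N6 drops to a single bond, and C5-C8 drops to a single bond. The product as drawn has no formal charge on N7 or N6.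

What do you end up with? The product is a saturated ring of five atoms, with three nitrogens in a row and two carbons. C5 keeps its methyl group, C8 keeps its cyanomethyl arm, and the acetyl group stays on N7. All of this is one step, and its saddle point has the exo shape. How high is that step, and how far does its barrier differ from one setting to the next?

Each number in a solvent rests on single points at the gas-phase geometries, in electronic energy at B3LYP-D3(BJ)/def2-SVP, and is set against the gas phase; the barrier is counted from the complex of the two partners; up to 0.5 kcal/mol counts as about the same. In the calculation, the exo transition state has a barrier of 17.7 kcal/mol in the gas phase. Acetonitrile lowers the barrier by 0.7 kcal/mol in the conductor-like model and lowers it by 0.4 kcal/mol in SMD: the second counts as about the same as in the gas phase. Toluene lowers the barrier by 0.3 kcal/mol in the conductor-like model and raises it by 0.2 kcal/mol in SMD: both count as about the same as in the gas phase. Between the two solvents in the conductor-like model the barrier differs by 0.4 kcal/mol, which counts as about the same. By charge is meant the IAO charge. The labelled atoms are N7, N6 and N9 of the nitrogen chain and C5 and C8 of the partner; at them N9-C5 and N7-C8 form, while N9-N6 and C5-C8 drop to single bonds. Signs aside, the labelled atoms bear 0.32 e less charge at the transition state than at the reactant end of the path. Take 100 steps computed alike whose labelled atoms bear over 0.10 e less charge, signs aside, at the transition state: acetonitrile in the conductor-like model lowers the barrier in 31 of them, leaves it about the same in 35 and raises it in 34; this step is among the 31 with the lower barrier; in SMD acetonitrile leaves this step's barrier about the same.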